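Which bonds have to be made and broken is read from the atom labels of the reaction `C[C:7](C)=[S+:2][O-:5].COC(=O)[C:3](SC)=[CH2:4]>>COC(=O)[C@:3]1(SC)[C:7](C)(C)[S:2][O:5][CH2:4]1`. As drawn, from left to right, this step is a 1,3-dipolar cycloaddition of a sulfine (a thiocarbonyl oxide) to an alkene. C7-C3 and O5-C4 are the two bonds that form. C7-S2 drops to a single bond, and C3-C4 drops to a single bond. The sulfine `C[C:7](C)=[S+:2][O-:5]` carries two methyl groups on C7, and C7 is double-bonded to S2. S2 bears the formal positive charge and is bonded to O5, which bears the formal negative charge. The alkene `[CH2:4]=[C:3](SC)C(=O)OC` has its double bond between C3 and C4. C4 is a methylene end with two hydrogens. C3 carries two substituents: a methyl ester group, joined through its carbonyl carbon, and a methylsulfanyl group, joined through its sulfur. The new bond C7-C3 links the carbon of the sulfine to the substituted end of the alkene, and the new bond O5-C4 links the oxygen of the sulfine to the methylene end. The three-atom chain C7, S2, O5 thus meets the alkene with both of its ends. The transition state is exo, with the ester carbonyl group s-trans to the C3-C4 double bond, and at this saddle point the reacting atoms form a ring of five atoms. The product `COC(=O)[C@@:3]1(SC)[CH2:4][O:5][S:2][C:7]1(C)C` holds a new ring of five atoms, running through C3, C7, S2, O5 and C4, and the formal charges on S2 and O5 are gone. C3 now bears the ester group, the methylsulfanyl group, C7 and C4, and it is drawn as a stereocentre of defined configuration. C7 bears its two methyl groups, S2 and C3, and C4 is a methylene group between C3 and O5. Electronic energies in the gas phase, barriers from the separated molecules; both levels on geometries from B3LYP-D3(BJ)/def2-SVP. +11.4 kcal/mol: by so much this step's barrier moves from B3LYP-D3(BJ)/def2-SVP, 5.6 kcal/mol, to B3LYP-D3(BJ)/def2-TZVP, 17.0 kcal/mol. Of its class 435 steps are computed alike: for them that move has a median of +9.3 kcal/mol, and eight of ten lie between +7.8 kcal/mol and +11.0 kcal/mol: this step lies over the upper end of that span. What to allow for on a next step of this class computed alike: 1.7 kcal/mol around the barrier at B3LYP-D3(BJ)/def2-SVP with the class's median added, as in eight of ten or more of these steps. This step's own sum, 14.9 kcal/mol, misses its barrier at B3LYP-D3(BJ)/def2-TZVP by 2.1 kcal/mol: more than the allowance; with nothing added the two barriers lie 11.4 kcal/mol apart; this step is one of the 435 steps counted.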